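The ring of `CO[C:4]1=[C:3](Cl)[C:1](=[O:8])[C:5](=[O:10])[O:2]1` carries a methoxy group on C4 and a chlorine atom on C3, and these two carbons share the one carbon-carbon double bond of the ring. Next to C3 stands C1, a ketone carbon bearing O8. Next to C1 stands C5, which bears O10 and is tied through O2 back to C4. Read around the ring as drawn, the atoms are C4, C3, C1, C5 and O2, five in all, with two adjacent carbonyl carbons and O2 as the one ring oxygen. C5 is thus the carbonyl carbon of a cyclic ester, and C4 carries two oxygens, the methoxy oxygen and O2.

The step as drawn is `CO[C:4]1=[C:3](Cl)[C:1](=[O:8])[C:5](=[O:10])[O:2]1>>CO[C:4]([C:3](Cl)=[C:1]=[O:8])=[O:2].[C-:5]#[O+:10]`. Two bonds break, O2-C5 and C5-C1, and this takes C5 with O10 out of the ring as carbon monoxide, `[C-:5]#[O+:10]`. What stays behind is the open chain `CO[C:4](=[O:2])[C:3](Cl)=[C:1]=[O:8]`, in which no ring remains. In that chain O2-C4 rises to a double bond, so C4, still bearing the methoxy group, is now the carbonyl carbon of a methyl ester. C3-C4 drops to a single bond and C1-C3 rises to a double bond. The double bond of the ring thus moves one position along the carbon chain. C3 keeps its chlorine and C1 keeps O8, so C1 is double-bonded on both sides and the fragment is a ketene. C5-O10 is drawn double in the ring and triple in carbon monoxide, whose two atoms bear the only formal charges in the scheme.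

Energies are electronic, at B3LYP-D3(BJ)/def2-SVP; the barrier is counted from the minimum at the reactant end of the path; each number in a solvent rests on single points at the gas-phase geometries and is set against the gas phase; 0.5 kcal/mol or less counts as about the same. For the loss of carbon monoxide from this ring, the calculation finds a barrier of 20.2 kcal/mol in the gas phase. The conductor-like model raises the barrier by 4.1 kcal/mol in acetonitrile and raises it by 2.2 kcal/mol in toluene. SMD raises the barrier by 5.3 kcal/mol in acetonitrile and raises it by 3.1 kcal/mol in toluene. For acetonitrile SMD leaves the barrier 1.2 kcal/mol above the conductor-like model's, the larger of the two gaps between the models. By charge is meant the IAO charge. The labelled atoms are the ring atoms C1, C3, C4, C5 and O2 with the carbonyl oxygens O8 and O10; at them O2-C5 and C5-C1 break, O2-C4 rises to a double bond, C1-C3 rises to a double bond, C3-C4 drops to a single bond, and C5-O10 and C1-O8 complete the set of bonds that change. Signs aside, the labelled atoms bear about as much charge at the transition state as at the reactant end of the path. Of every 100 steps computed alike whose labelled atoms bear about as much charge, signs aside, at the transition state, acetonitrile in the conductor-like model lowers the barrier in 51, leaves it about the same in 33 and raises it in 16: this step is one of the 16 with the higher barrier; in SMD acetonitrile raises this step's barrier.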